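`CC(C)[C:1]1=[CH:7][C:5](=O)[C:6](=[O:2])[N:4]1C`

An isopropyl group sits on C1 and a methyl group on N4, and these two atoms are bonded to each other. C1 also carries a double bond to C7, which bears a single hydrogen. C5 and C6 are carbonyl carbons joined to each other, O2 is the oxygen on C6, and N4 is bonded to both C1 and C6. The reactant, `CC(C)[C:1]1=[CH:7][C:5](=O)[C:6](=[O:2])[N:4]1C`, is thus a five-membered ring with two neighbouring carbonyl groups.

Two bonds break in this step, N4-C6 and C6-C5, and they are the two ring bonds of C6. That atom departs with O2 as carbon monoxide, `[C-]#[O+]`. The four ring atoms left behind open into the chain of `C/[N:4]=[C:1](/[CH:7]=[C:5]=O)C(C)C`. In that chain N4-C1 rises to a double bond, C5-C7 rises to a double bond, and C7-C1 drops to a single bond; in the carbon monoxide, C6-O2 rises to a triple bond. C7 and C5 end up in a ketene unit, C1 and N4 in an imine.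

The forecaster reasoned that the link between two carbonyl carbons would be weak and that C6-C5 would stretch first. It expected N4-C6 to be stiffer through its amide character and to give way only once C6-C5 was essentially gone. The forecaster pictured a path in two stages through one saddle point, with N4-C6 rupture as a second phase running on behind it. The forecaster judged that much bond breaking would be needed before the new pi bonds paid back, and it concluded that the transition state would be central. The forecaster assumed that this ring type would need heating yet remain accessible, and it inferred its barrier from that.

Following the reaction from the reactant end to the product end means watching the atom that leaves. Two conventions apply from here on. The bond orders are of Wiberg's kind, in the IAO basis. Barriers are counted from the minimum at the reactant end of the path; unless something else is named they are given in electronic energy, in the gas phase, at B3LYP-D3(BJ)/def2-SVP.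

The place to look at is C6, where N4-C6 and C6-C5 meet: 2% into the stretch of the path in which the bonds change, the electronic energy at B3LYP-D3(BJ)/def2-SVP in the gas phase stands at 7.8 kcal/mol above the minimum at the reactant end of the path; N4-C6 is 1.42 Å long (bond order 1.08), C6-C5 is 1.72 Å long (0.78).

Where along this stretch does the saddle point stand? The transition state comes at 58% of the stretch of the path in which the bonds change. The blind forecast that the transition state would be central does not hold: judged by how far the bond changes have come, the transition state is late.

How high is that saddle point? The calculation finds a barrier in electronic energy above the minimum at the reactant end of the path at B3LYP-D3(BJ)/def2-SVP in the gas phase that comes to 46.2 kcal/mol, with a barrier in electronic energy above the minimum at the reactant end of the path at ωB97M-V/def2-TZVP//B3LYP-D3(BJ)/def2-SVP in the gas phase that comes to 44.7 kcal/mol beside it. The blind forecast of 33.0 kcal/mol for the barrier in electronic energy above the minimum at the reactant end of the path at B3LYP-D3(BJ)/def2-SVP in the gas phase came out 13.2 kcal/mol too low.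

The next thing to look at is how the two ring bonds of C6 compare with each other. At what point of the stretch does each reach the middle of its change? N4-C6 is half changed at 40% of the stretch of the path in which the bonds change, and C6-C5 is half changed at 40% of that stretch. On the sequence of the two cleavages, the blind forecast that C6-C5 would change before N4-C6 along the path stays open: the calculation does not settle it.

What remains is the product end of the stretch, where C6 and O2 are leaving the other four ring atoms. At that end the same two bonds tell where C6 stands: 99% into the stretch of the path in which the bonds change, the electronic energy at B3LYP-D3(BJ)/def2-SVP in the gas phase stands at 42.6 kcal/mol above the minimum at the reactant end of the path; N4-C6 is 2.50 Å long (bond order 0.12), C6-C5 is 2.89 Å long (0.02). For the shape of the path as a whole, the blind forecast that the path would run in two stages does not hold: the path runs in one stage.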